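`O=[N+]([O-])c1ccc([N:9]=[N+:8]=[N-:4])cc1.COC(=O)C[C:6]#[CH:5]>>COC(=O)C[c:6]1[n:4][n:8][n:9](-c2ccc([N+](=O)[O-])cc2)[cH:5]1`

`N#CC[N:9]=[N+:8]=[N-:4].COC(=O)C[C:6]#[CH:5]>>COC(=O)C[c:6]1[n:4][n:8][n:9](CC#N)[cH:5]1`

The two reactions shown share their class: either one, taken from left to right as drawn, is a 1,3-dipolar cycloaddition of an azide to an alkyne.

Both reactions start from one alkyne, an ester with a terminal triple bond: C5 carries hydrogen, and C6 carries the methylene carbon that leads to the methyl ester group. Each reaction also brings one organic azide, a chain of the three nitrogens N9, N8 and N4, in which N9 bears the substituent, N8 the positive formal charge and N4 the negative one. The left-hand side of each reaction is these two separate molecules. The right-hand side is one molecule, holding a five-membered ring of three nitrogen atoms and two carbon atoms. Two bonds are new on the right-hand side of both members: N9-C5 and N4-C6. The ring runs from N9 through N8, N4, C6 and C5 back to N9. No connection between two atoms is gone: the triple bond between C5 and C6 has given way to a ring bond between these atoms, and the formal charges on N8 and N4 are absent from the right-hand side. The one changed group stands on N9. In the 4-nitrophenyl member it is a benzene ring bonded to N9 through one ring carbon, with the nitro group on the ring carbon opposite. In the cyanomethyl member it is a methylene carbon bonded to N9 and bearing the cyano group. On the left-hand side this group sits on the end nitrogen of the azide, on the right-hand side on the ring nitrogen beside C5: on both sides directly on an atom that takes up a new bond.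

At neither level is a structure relaxed again: reactants and products stand as optimised at B3LYP-D3(BJ)/def2-SVP; two reaction energies within 1.0 kcal/mol of each other are too close to call; otherwise the more negative one is named as the lower; both reaction energies are defined alike: the difference between the separate, relaxed molecules of the two sides, with the left-hand side subtracted; gas phase and electronic energy are common to the four reaction energies.

For the reaction energy at B3LYP-D3(BJ)/def2-SVP the calculation returns -74.0 kcal/mol for the 4-nitrophenyl member and -77.5 kcal/mol for the cyanomethyl member; the cyanomethyl member's reaction energy is the lower of the two, by 3.5 kcal/mol.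

The 4-nitrophenyl member has a reaction energy of -66.1 kcal/mol at B3LYP-D3(BJ)/def2-TZVP, the cyanomethyl member one of -69.2 kcal/mol: the cyanomethyl member is lower in reaction energy by 3.1 kcal/mol.

The difference, the cyanomethyl member's reaction energy less the 4-nitrophenyl member's, is itself a reaction energy: that of a formal exchange, the cyanomethyl member's reaction run forwards and the 4-nitrophenyl member's run backwards.

The 4-nitrophenyl member's reaction energy shifts by +7.9 kcal/mol between B3LYP-D3(BJ)/def2-SVP and B3LYP-D3(BJ)/def2-TZVP; the cyanomethyl member's shifts by +8.3 kcal/mol; with its sign, the difference is -3.5 kcal/mol before and -3.1 kcal/mol after the change, 0.4 kcal/mol apart.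

For 697 counted pairs from 504 reactions of the class, 0.5 kcal/mol is the median size of a difference's change, 8.3 kcal/mol that of a reaction energy's shift; in eight pairs out of ten the change is 0.9 kcal/mol or less; a lower member can be named at B3LYP-D3(BJ)/def2-SVP in 438 pairs: at B3LYP-D3(BJ)/def2-TZVP the same member is lower in 390, the other in none, and the call is too close in 48; this pair is one of the pairs counted for the class.

On a further pair from this class, carry the difference at B3LYP-D3(BJ)/def2-SVP over unchanged; eight times out of ten the difference at B3LYP-D3(BJ)/def2-TZVP lies within 0.9 kcal/mol of that; the lower member stays the lower in 390 of 438 pairs that can be ranked; single reaction energies are shifted at least twice as much, 8.3 kcal/mol against 0.5 kcal/mol in the median; whether either level is right in itself, these counts do not say.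

This pair: a change of 0.4 kcal/mol in the difference, within the 0.9 kcal/mol that covers eight pairs in ten; at B3LYP-D3(BJ)/def2-SVP as at B3LYP-D3(BJ)/def2-TZVP, the lower reaction energy belongs to the cyanomethyl member.

How often such an estimate holds was counted on some computed cases of the class; for further cases it may hold less often.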